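The bonds to be made and broken in `[CH3:9][OH:7].C1COC([C:3](C2CC2)=[O:4])O1>>[CH2:9]=[O:7].C1COC([C@H:3](C2CC2)[OH:4])O1` are these: H9-C3 and H7-O4 form, H9-C9 and O7-H7 break.

As drawn, from left to right, this step is an uncatalysed transfer of two hydrogens from an alcohol to a carbonyl group.

So who is on each side? On the left you have methanol, `CO`, and a ketone, `O=C(C1CC1)C1OCCO1`. On the right you have formaldehyde, `C=O`, and a secondary alcohol, `O[C@@H](C1CC1)C1OCCO1`.

Now walk through the atoms of methanol with me. C9 carries O7, the hydrogen H9 and two further hydrogens that bear no label. O7 carries C9 and H7. You can see that this molecule gives up one hydrogen from its carbon and one from its oxygen, while the two unnamed hydrogens stay on C9. C9 bears no carbon group at all.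

Where do the two named hydrogens go? H9 goes to C3, the carbonyl carbon of the ketone, and H7 goes to O4, the carbonyl oxygen. So H9 passes from one carbon to another, and H7 passes from one oxygen to another, in the same step. Look also at the two carbon-oxygen bonds: C9-O7 rises to a double bond, and C3-O4 drops to a single bond. These two count neither as formed nor as broken.

What does the ketone bear at its reacting carbon? C3 has two carbon neighbours beside O4. One belongs to a cyclopropyl group, and the other belongs to a dioxolane ring. The cyclopropyl group is a ring of three carbons. The dioxolane is a five-membered ring of three carbons and two oxygens. The dioxolane carbon bonded to C3 is also bonded to both ring oxygens and carries one hydrogen of its own, so an acetal carbon stands right next to the carbonyl group.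

And what does C3 carry in the product? It carries H9, O4 with the former H7 on it, the cyclopropyl group and the dioxolane ring. Those are four different groups, so C3 is a stereocentre in `O[C@@H](C1CC1)C1OCCO1`, and the drawing gives it one configuration. Both rings come through the step as drawn, with all their bonds in place.

Energies are electronic, at B3LYP-D3(BJ)/def2-SVP in the gas phase, counted from the complex of the two partners; how far a bond has come means the share made of its change in Wiberg bond order between the path's two ends. This step's barrier is 31.3 kcal/mol and its reaction energy +6.7 kcal/mol. The saddle point in numbers: H9-C3 1.34 Å (bond order 0.46), H7-O4 1.17 Å (bond order 0.46), H9-C9 1.35 Å (bond order 0.46) and O7-H7 1.21 Å (bond order 0.41). There the four forming and breaking bonds have come 53% of their way on the mean; in its class, 133 steps computed alike, the median is 51% and eight of ten lie between 48% and 53%: this step lies at the upper edge of that span, within a point of its end. Of these steps the half with a reaction energy of +6.0 kcal/mol or under has its saddle points at a median of 50%, the other half at 52%: in this class the bonds have come less far at the saddle points of the less uphill steps; this step is of the more uphill half. Beside two other classes computed alike, from the most downhill on, each with its median reaction energy and the median of how far the bonds have come at its saddle points: 131 steps of the kind a 1,3-dipolar cycloaddition of an azomethine ylide to an alkyne: -67.7 kcal/mol, 20%; 109 steps of the kind a transfer of two hydrogens from formic acid to an imine, drawn as one step: -19.2 kcal/mol, 49%; this step's own class, 133 steps: +6.0 kcal/mol, 51%. Within 3 points of the median of this step's class: there lie eight of ten or more of its steps, and so much a next step of the class has to allow for; less far the less uphill that next step is.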